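The groups at the reacting atoms can be read from the drawing: `C1C[N+:8]([O-:4])=[CH:5]C1.CCC[C:7]#[C:9]C>>CCC[C:7]1=[C:9](C)[O:4][N:8]2CCC[C@H:5]21`.

The step drawn here, read from left to right, is a 1,3-dipolar cycloaddition of a nitrone to an alkyne.

In the nitrone `[O-:4][N+:8]1=[CH:5]CCC1`, N8 and C5 are joined by a double bond inside a five-membered ring completed by three methylene groups, and each of the two atoms has a ring methylene as neighbour. N8 bears a formal positive charge and carries O4, which bears a formal negative charge; C5 bears one hydrogen. The alkyne `C[C:9]#[C:7]CCC` is internal: a propyl group sits on C7 and a methyl group on C9. Two bonds form: C5-C7 joins the ring carbon to the propyl-bearing alkyne carbon, and O4-C9 joins the oxygen to the methyl-bearing one. C5-N8 drops to a single bond, and C7-C9, drawn triple in the alkyne, is drawn double in the product `CCC[C:7]1=[C:9](C)[O:4][N:8]2CCC[C@@H:5]12`. The formal charges on N8 and O4 are absent from the product, where O4, N8, C5, C7 and C9 make up a new ring fused to the original one along C5-N8. C5 is a stereocentre there, drawn in one configuration.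

The level is B3LYP-D3(BJ)/def2-SVP throughout, and the kind of energy is electronic; nothing was optimised in a solvent model: the gas-phase geometries are kept, and the energy in such a model is computed on them as they are; each barrier stands above the separated molecules.

This step's barrier is 10.4 kcal/mol in the gas phase and 14.1 kcal/mol in a conductor-like polarizable continuum model of acetonitrile; the shift with the change of medium is +3.7 kcal/mol.

With 473 steps of this class counted, the shifts centre on a median of +3.8 kcal/mol, with eight of ten inside +2.3 kcal/mol to +5.1 kcal/mol; this step belongs to those counted and lies within that span.

If a further step of this class is in question, the class's rule gives that step's barrier in the conductor-like model of acetonitrile as the one in the gas phase plus 3.8 kcal/mol, plus or minus 1.5 kcal/mol (so far does the span reach from its median); the margin is as wide as the shift scatters in the class and says nothing of a model's accuracy.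

For the step at hand, 10.4 kcal/mol plus 3.8 kcal/mol gives 14.2 kcal/mol, while the conductor-like model of acetonitrile gives 14.1 kcal/mol, and that leaves 0.1 kcal/mol, inside the margin; had nothing been added, 3.7 kcal/mol would lie between the two.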